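`COC(=O)[N-:3]/[N+:6](C)=[N:7]/C.C[C:2]#[C:1]CC#N`

The ring of atoms in which the bonds change is made up of N3, N6, N7, C2 and C1 in the reaction `COC(=O)[N-:3]/[N+:6](C)=[N:7]/C.C[C:2]#[C:1]CC#N>>COC(=O)[N:3]1[N:6](C)[N:7](C)[C:2](C)=[C:1]1CC#N`. As drawn, from left to right, this step is a 1,3-dipolar cycloaddition of an azimine to an alkyne. The azimine `C/[N:7]=[N+:6](\C)[N-:3]C(=O)OC` is an open chain of three nitrogen atoms, N3, N6 and N7. N3, at one end of the chain, carries the formal negative charge and a methyl ester group, attached through its carbonyl carbon. N6, the middle atom, carries the formal positive charge and a methyl group, and a double bond joins it to N7. N7, at the other end, carries a second methyl group. The alkyne `C[C:2]#[C:1]CC#N` has its triple bond between C1 and C2: a methyl group stands on C2, and a cyanomethyl group stands on C1. The product `COC(=O)[N:3]1[C:1](CC#N)=[C:2](C)[N:7](C)[N:6]1C` is a single neutral molecule with a five-membered ring. Two bonds form: the new bond N7-C2 links the methyl-bearing end of the nitrogen chain to the methyl-bearing alkyne carbon, and the new bond N3-C1 links the ester-bearing end to the carbon with the cyanomethyl group. No pair of bonded atoms comes apart. N7-N6 drops to a single bond, and C2-C1 drops to a double bond, which lies in the ring of the product. The formal charges on N3 and N6 are gone on the product side, where each of the three ring nitrogen atoms has three single bonds. Throughout this class two molecules become one; the level is B3LYP-D3(BJ)/def2-SVP in the gas phase, for geometries and harmonic frequencies too; a reaction energy here is the product side's energy less the reactant side's, taken between the separate, relaxed molecules of the two sides; free energies are for ideal gases at 298.15 K, each species at 1 atm. For this step the calculation gives a reaction energy of -67.5 kcal/mol in electronic energy and of -49.8 kcal/mol in free energy: its correction is +17.7 kcal/mol. The entropy term alone comes to +14.8 kcal/mol: the product is one molecule where two moved and turned freely, and that motion is now vibration; the remaining +2.9 kcal/mol of the correction comes from zero-point energy and thermal enthalpy. Leaving the class aside and counting all 22,021 computed steps in which two molecules become one, none larger than 28 non-hydrogen atoms, the median of the corrections is +18.1 kcal/mol and four in five fall between +16.1 kcal/mol and +19.7 kcal/mol; a step of an unknown class can go by this: add 18.1 kcal/mol to its electronic reaction energy, give or take 2.0 kcal/mol. That margin comes from the classes counted, most of them cycloadditions, and does not hold for every class: many steps that join two molecules add only about 15 kcal/mol. +17.3 kcal/mol is the median correction of 413 counted steps of this one class; four in five of them lie from +15.5 kcal/mol to +18.9 kcal/mol; this step lies inside that range. To estimate the reaction energy in free energy of a further step of this class, add 17.3 kcal/mol to its electronic reaction energy and allow 1.8 kcal/mol, that range's farthest reach from its median; neither margin says how accurate a reaction energy is at this level: each measures the spread of the correction. For this step the coarser estimate is -49.4 kcal/mol, the computed value -49.8 kcal/mol: 0.4 kcal/mol away, inside the coarser rule's margin of 2.0 kcal/mol. The class's rule on this step: -67.5 kcal/mol plus 17.3 kcal/mol gives -50.2 kcal/mol, 0.4 kcal/mol from the computed -49.8 kcal/mol, inside the class's margin of 1.8 kcal/mol; the two estimates are equally close.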